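We begin with two pairs of ring systems, each pair held together by one single bond. In `c1c(c2[c:6]([n:4]([cH:2]c2C#N)-[c:8]2[c:9](cc(c[c:3]2[Br:1])OC)[O:7]C)[n:10]c1C)C`, case A, a benzene ring with two methoxy groups and a bromine sits on the nitrogen N4 of a five-membered ring; that ring also carries a nitrile and is fused to a pyridine ring with two methyl groups. In `[CH:19](/[c:22]1[n:18]c2[n:20]([cH:14]ccc2)[c:17]1-[c:21]1[c:11](ccc([cH:12]1)OC)[O:15]C)=[CH:13]\C(=O)/C=C/c1ccc(cc1)OC`, case B, a benzene ring with two methoxy groups sits on C17 of a five-membered ring, which shares the nitrogen N20 with a six-membered ring, and a chain with a ketone runs from C22 through C19 to a second benzene ring. In each the step is the passage of two joined aromatic rings through one plane. The two axes are alike in one respect: each links a methoxy-bearing benzene ring to a five-membered ring fused to a six-membered one. They differ at the fused end, where the axis of case A leaves a ring nitrogen and that of case B leaves a ring carbon. Both energies and geometries come from OrbMol v2, which is a neural network potential. We take case A first. Around N4-C8 of case A, C6 belongs to a fused ring, C2 bears a hydrogen, C3 bears a bromine and C9 bears a methoxy group. At the saddle point C6 of case A faces C9 and C2 faces C3. The twist of one ring against the other of case A is about 80° in the form it leaves, 5° at the saddle point and about 80° in the form it reaches, and the dihedral angle C6-N4-C8-C3 of case A is -179° in the transition state. N4-C8 of case A is 1.42 Å in the form it leaves, 1.45 Å at the saddle and 1.42 Å in the form it reaches. The angle N4-C8-C3 of case A moves from 122° through 124° at the transition state to 122°. On the board we mark N10 as the pyridine nitrogen bonded to C6, and O7 as the methoxy oxygen on C9. On the edge where C6 of case A faces C9, the closest contact at the saddle point is N10···O7 at 2.52 Å. Where C2 of case A passes C3, H2···Br1 closes to 2.33 Å at the saddle point. The potential was trained to match ωB97M-V/def2-TZVPD. Now we move to case B. Of the four atoms beside the axis of case B, C22 bears an alkene or imine carbon, N20 belongs to a fused ring, C11 bears a methoxy group and C12 bears a hydrogen. At the saddle point C22 of case B faces C12 and N20 faces C11. In the form it leaves the angle between the two ring planes of case B is about 55°, at the saddle point 5°, in the form it reaches about 55°, and at the transition state the torsion angle C22-C17-C21-C11 of case B comes to 174°. The group joined through C19-C22 of case B turns as well. C17-C21 of case B reads 1.49 Å at the transition state, against 1.47 Å in the form it leaves and 1.47 Å in the form it reaches. The angle C17-C21-C11 of case B is 121° in the form it leaves, 129° at the transition state and 121° in the form it reaches. We mark H19 on C19, H12 on C12, H14 on the six-membered ring beside N20, and O15 as the methoxy oxygen on C11. Where C22 of case B passes C12, H19···H12 closes to 1.89 Å at the saddle. At the transition state, where N20 of case B meets C11, H14···O15 is down to 1.92 Å. A single transition state was found per molecule, and more may exist. We now write the energies on the board. Counting starts at the starting form, with gas-phase electronic energy. We enter a climb of 31.6 kcal/mol to the saddle point for case A, and beside it a 17.7 kcal/mol barrier for case B. A single starting conformer stands behind each barrier. The end of case A lies at 0.0 kcal/mol against the start, which counts as level, and the end of case B lies at 0.0 kcal/mol against the start, which counts as level. From case B to case A the barrier goes up by 13.9 kcal/mol. One look back at the two drawings completes the board. The molecules differ in more than the groups beside the axis.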